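Start with what is drawn. The diene partner is a furan, `Brc1ccoc1` in the bromo member and `N#Cc1ccoc1` in the cyano member, and the other partner in both is the nitroalkene `C=C(C)[N+](=O)[O-]`. The whole reaction of the bromo member reads `Br[c:7]1[cH:5][cH:2]o[cH:3]1.C[C:6]([N+](=O)[O-])=[CH2:1]>>C[C@:6]1([N+](=O)[O-])[C@@H:2]2O[C@@H:3]([C:7](Br)=[CH:5]2)[CH2:1]1`. The two ring carbons next to the furan oxygen, C2 and C3, are the ends that react. C2-C6 forms at the alkene carbon that carries the methyl and the nitro group. C3-C1 forms at the methylene end. The reacting atoms make a ring of six atoms at the transition state, and the approach is endo in both members. The one thing that is changed is the group on C7. C7 itself gets no new bond, but it is directly joined to C3, one of the two ends that do.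

What would a chemist make of this swap from the structures alone? The forecaster reasoned that the furan would act as the electron-rich partner toward the nitroalkene. It reasoned that a cyano group would pull electron density out of the furan by induction and by conjugation, so that the diene would be deactivated. The forecaster thought that this pull would also drain the neighbouring end C3, where one of the new bonds has to be made. Bromine, the forecaster argued, would withdraw only by induction while its lone pairs would feed density back into the ring and toward C3. The size of bromine was expected to matter little, one atom away from the forming bonds. The forecaster expected the bromo member to have the clearly lower barrier.

For the energies, the level is ωB97M-V/def2-TZVP//B3LYP-D3(BJ)/def2-SVP in the gas phase and the energies are given in electronic energy, unless something else is named; a barrier is counted from the separated molecules. The blind forecast that the bromo member would have the lower barrier holds: the barrier in electronic energy above the separated molecules at ωB97M-V/def2-TZVP//B3LYP-D3(BJ)/def2-SVP in the gas phase for the bromo member, 16.6 kcal/mol, is lower than that for the cyano member, 19.8 kcal/mol. As for the size of the difference, the blind forecast of 3.0 kcal/mol for the gap by which the bromo member would lie below the other, both barriers taken in electronic energy above the separated molecules at ωB97M-V/def2-TZVP//B3LYP-D3(BJ)/def2-SVP in the gas phase, came out 0.2 kcal/mol too small, which counts as a hit. From one member to the other, the barrier in electronic energy above the separated molecules at ωB97M-V/def2-TZVP//B3LYP-D3(BJ)/def2-SVP in the gas phase of the cyano member lies 3.2 kcal/mol above that of the bromo member.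

Now the two transition states. The group stands next to C3, and the bond to ask about at the outset is C3-C1. In the optimised structure, C3-C1 at the transition state of the bromo member, 1.92 Å, is shorter than C2-C6, 2.47 Å. With the cyano group in place, C3-C1 at the transition state of the cyano member, 1.89 Å, is shorter than C2-C6, 2.51 Å. For the bond at the other end of the furan, C2-C6 at the transition state of the bromo member, 2.47 Å, is shorter than that bond at the transition state of the cyano member, 2.51 Å.

Lengths are one measure and bond orders another; by bond order is meant the Wiberg bond order in the IAO basis, at B3LYP-D3(BJ)/def2-SVP. By that measure C3-C1 is further along than C2-C6 at the transition state of the bromo member, and C3-C1 is further along than C2-C6 at the transition state of the cyano member. Set side by side, the two members are about the same in the share of its change in bond order that C2-C6 has made and the share of its change in bond order that C3-C1 has made, all at the transition state. On the place along the path, the transition state is central in both members.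

Where does the step end? According to the calculation, the reaction energy in electronic energy between the separate, relaxed molecules of the two sides at ωB97M-V/def2-TZVP//B3LYP-D3(BJ)/def2-SVP in the gas phase for the bromo member, -18.7 kcal/mol, is lower than that for the cyano member, -15.7 kcal/mol.

A look at the cheaper level used for the geometries comes at the end: the barrier in electronic energy above the separated molecules at B3LYP-D3(BJ)/def2-SVP in the gas phase for the cyano member, 13.7 kcal/mol, is higher than that for the bromo member, 11.2 kcal/mol.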